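One bond has to be made in `C[C:4](=[CH2:1])[C:7](c1c(F)c(F)c(F)c(F)c1F)=[N+:2]=[N-:6]>>C[C:4]1=[C:7](c2c(F)c(F)c(F)c(F)c2F)[N:2]=[N:6][CH2:1]1`: C1-N6 forms, and no bond has to be broken outright. In the same step, C4-C7 rises to a double bond, and C1-C4 and N2-C7 each drop to a single bond. N2-N6 is drawn as a double bond on both sides of the arrow.

What do the two ends look like? In the reactant `[CH2:1]=[C:4](C)[C:7](=[N+:2]=[N-:6])c1c(F)c(F)c(F)c(F)c1F` the reacting atoms form an open chain: the methylene end C1 is joined to C4, C4 carries the methyl group, and C7 carries the pentafluorophenyl ring and the two nitrogens, with a formal positive charge on N2 and a formal negative charge on N6. The product `C[C:4]1=[C:7](c2c(F)c(F)c(F)c(F)c2F)[N:2]=[N:6][CH2:1]1` has a five-membered ring. Its formal charges are gone, the methyl group stands on C4 and the pentafluorophenyl ring stands on C7.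

The step drawn here, read from left to right, is a 1,5-electrocyclisation of a vinyldiazo compound to a 3H-pyrazole.

How high is the saddle point between these two ends, and is that height a single number? Before any height can be quoted, the terms have to be fixed: read every energy as electronic energy at ωB97M-V/def2-TZVP on geometries from B3LYP-D3(BJ)/def2-SVP in the gas phase unless the sentence names something else, and every barrier as measured from the reactant at its lowest located minimum. The step then has a 24.1 kcal/mol barrier at ωB97M-V/def2-TZVP//B3LYP-D3(BJ)/def2-SVP in the gas phase, in electronic energy, above the reactant at its lowest located minimum.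

Does that barrier stay put when the structures stay as they are and only the energy method changes? One set of structures, the saddle point and the minima on both sides as optimised at B3LYP-D3(BJ)/def2-SVP, gives a barrier in electronic energy above the reactant at its lowest located minimum in the gas phase of 23.0 kcal/mol at B3LYP-D3(BJ)/def2-SVP, 21.6 kcal/mol at B3LYP/6-31G(d), 21.3 kcal/mol at B3LYP-D3(BJ)/6-31G(d), 25.5 kcal/mol at ωB97X-D/def2-TZVP and 24.1 kcal/mol at ωB97M-V/def2-TZVP.

How far does each of these stand from the level that made the geometries? The answer comes one pair at a time. For the first pair, from B3LYP-D3(BJ)/def2-SVP to B3LYP/6-31G(d)//B3LYP-D3(BJ)/def2-SVP the barrier, counted from the reactant at its lowest located minimum, falls by 1.4 kcal/mol; both barriers are in electronic energy in the gas phase. For the second pair, from B3LYP-D3(BJ)/def2-SVP to B3LYP-D3(BJ)/6-31G(d)//B3LYP-D3(BJ)/def2-SVP the barrier, counted from the reactant at its lowest located minimum, falls by 1.7 kcal/mol; both barriers are in electronic energy in the gas phase. For the third pair, from B3LYP-D3(BJ)/def2-SVP to ωB97X-D/def2-TZVP//B3LYP-D3(BJ)/def2-SVP the barrier, counted from the reactant at its lowest located minimum, rises by 2.5 kcal/mol; both barriers are in electronic energy in the gas phase.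

One question is left: where does the step lead? Both ends of the path are minima, and the energy between them has its own value.

The step shows a -10.6 kcal/mol reaction energy at B3LYP-D3(BJ)/def2-SVP in the gas phase, in electronic energy, between the minima at the two ends of the path.

It also shows a -17.1 kcal/mol reaction energy at ωB97M-V/def2-TZVP//B3LYP-D3(BJ)/def2-SVP in the gas phase, in electronic energy, between the minima at the two ends of the path.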